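On seeing `O=[N+]([O-])c1ccc(-[n:3]2[n:1][n:7][c:8](C(F)(F)F)[n:6]2)cc1>>O=[N+]([O-])c1ccc([N-:3][N+:6]#[C:8]C(F)(F)F)cc1.[N:1]#[N:7]`, the forecaster thought of a ring falling apart into two fragments. The step drawn here, read from left to right, is a loss of dinitrogen from a 2,5-disubstituted tetrazole to a nitrile imine. The ring of the reactant has five atoms, and it runs from N3 through N1, N7, C8 and N6 back to N3. N3 carries the para-nitrophenyl group, and C8 carries the trifluoromethyl group. Two bonds must break, C8-N7 and N3-N1. N1 and N7 leave as dinitrogen, while N3, N6 and C8 stay joined in the nitrile imine.

What has to be known about this step? Three things: the height of the climb, the length of each breaking bond at the saddle point, and the side of the path on which that saddle point stands.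

Take the height first. The forecaster reasoned that nothing new would form between the fragments. It concluded that the barrier would be the cost of breaking two bonds of an aromatic ring, partly repaid by the strong dinitrogen bond as it develops. The trifluoromethyl group should destabilize the carbon end of the forming dipole somewhat. The para-nitrophenyl group should stabilize the negative charge building on N3, and the forecaster judged both effects to be mild.

What about the two lengths? The forecaster argued that N3-N1 would be the weaker of the two bonds. It expected N3 turning anionic to aid the cleavage, and it expected N3-N1 to be stretched further than C8-N7 at the saddle point.

And the position on the path? The forecaster reasoned that fragmentation into dinitrogen and a high-energy dipole would be endothermic on the electronic surface. It concluded that the transition state would resemble the products and would be late.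

Each of these claims needs a number, and the energies need a convention. Barriers are counted from the reactant at its lowest located minimum; unless something else is named they are given in electronic energy, in the gas phase, at ωB97M-V/def2-TZVP//B3LYP-D3(BJ)/def2-SVP. The two ends of the step come first, with a reaction energy of 21.5 kcal/mol in electronic energy between the separate, relaxed molecules of the two sides at ωB97M-V/def2-TZVP//B3LYP-D3(BJ)/def2-SVP in the gas phase in the calculation. How high is the saddle point above the start? The climb comes out as a barrier of 46.6 kcal/mol in electronic energy above the reactant at its lowest located minimum at ωB97M-V/def2-TZVP//B3LYP-D3(BJ)/def2-SVP in the gas phase. The blind forecast of 44.0 kcal/mol for the barrier in electronic energy above the reactant at its lowest located minimum at ωB97M-V/def2-TZVP//B3LYP-D3(BJ)/def2-SVP in the gas phase lies 2.6 kcal/mol under the calculated value.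

A barrier alone leaves the geometry open. What does C8-N7 do on the way up? The optimised reactant has a C8-N7 distance of 1.35 Å at the reactant end of the path, and the saddle point has a C8-N7 distance of 1.77 Å at the transition state. The forecast of 1.80 Å for C8-N7 is 0.03 Å longer than the calculated value and counts as a hit.

And N3-N1, the other bond in question? Here the reactant has an N3-N1 distance of 1.34 Å at the reactant end of the path, and the saddle point has an N3-N1 distance of 2.34 Å at the transition state. The forecast of 1.92 Å for N3-N1 is 0.42 Å shorter than the calculated value.

A distance still leaves open how much of each bond survives, and that calls for a measure of bonding. Charges are IAO charges and bond orders are Wiberg bond orders in the IAO basis, at B3LYP-D3(BJ)/def2-SVP. The saddle point shows a bond order of 0.52 for C8-N7 at the transition state and a bond order of 0.23 for N3-N1. The bonds that stay within the fragments show a bond order of 1.83 for C8-N6 and a bond order of 2.61 for N1-N7.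

How far has each breaking bond travelled in bond order? C8-N7 has made 61% of its change in bond order, and N3-N1 has made 82% of its change in bond order. Can the motion be sorted in sequence? Along the path N3-N1 changes before C8-N7, and the path runs in two stages through a single transition state, with no minimum between them. The two breaking bonds have made 72% of their change in bond order on average at the transition state, with a synchronicity of 0.85 at the transition state. On the position of the saddle point, the blind forecast that the transition state would be late holds: the saddle point is late.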